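`c1ccc(C2([S@H+:5][SiH2-:9])CC2)cc1`

Let us start from what is drawn on the board. On the left, S5 carries three groups: H5, Si9 and a carbon of a three-membered ring. That ring carbon also bears a phenyl ring, and the other two ring atoms are methylene carbons. Si9 is bonded to S5 and holds two hydrogens of its own, neither of them labelled. S5 has a formal positive charge and Si9 a formal negative charge, side by side. On the right, the formal charges are gone, S5 carries the ring carbon and Si9, and Si9 holds the former H5 as its third hydrogen. Let us write it out: `c1ccc(C2([S@H+:5][SiH2-:9])CC2)cc1>>c1ccc(C2([S:5][SiH3:9])CC2)cc1`.

As drawn, from left to right, this step is a shift of a hydrogen from sulfur to silicon in the Lewis adduct of a silylene with a single thiol molecule, the second half of the insertion into the S-H bond, computed in the gas phase.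

Reading across the arrow, one bond must form, Si9-H5, and one must break, S5-H5. The atoms S5 and Si9 are neighbours on both sides of the arrow, so H5 moves between two atoms that are already joined. No bond of the three-membered ring or of the phenyl ring changes as drawn. That leaves us with the open matters: how high the climb is, where along the path the transition state stands, and what the energy of the step comes to at the other end of the path.

We fix our terms at the board: the setting, unless another is named: electronic energy, B3LYP-D3(BJ)/def2-SVP, the gas phase, with a barrier measured from the minimum at the reactant end of the path. In the same way, charges are IAO charges and bond orders are Wiberg bond orders in the IAO basis.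

Our eyes go to the two bonds at H5, Si9-H5 and S5-H5. Once 27% of the stretch of the path in which the bonds change lies behind, the electronic energy at B3LYP-D3(BJ)/def2-SVP in the gas phase has come to 11.8 kcal/mol above the minimum at the reactant end of the path; Si9-H5 measures 1.99 Å (bond order 0.18), S5-H5 measures 1.40 Å (0.78).

Where does the transition state lie? The transition state lies at 60% of the stretch of the path in which the bonds change.

How high is that climb? The calculation gives a barrier of 13.4 kcal/mol in electronic energy above the minimum at the reactant end of the path at B3LYP-D3(BJ)/def2-SVP in the gas phase, and right beside it stands a barrier of 17.6 kcal/mol in electronic energy above the minimum at the reactant end of the path at ωB97M-V/def2-TZVP//B3LYP-D3(BJ)/def2-SVP in the gas phase.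

How far have the bond changes come at the transition state? Judged by how far the bond changes have come at the transition state, 56% on average (under 40% early, over 60% late), the transition state is central; the per cent of the stretch says where it lies on the way, which is another measure. The path runs in one stage.

Our eyes return to Si9-H5 and S5-H5. Once 98% of the stretch of the path in which the bonds change lies behind, the electronic energy at B3LYP-D3(BJ)/def2-SVP in the gas phase has come to 5.7 kcal/mol above the minimum at the reactant end of the path; Si9-H5 measures 1.50 Å (bond order 0.88), S5-H5 measures 2.05 Å (0.10). The point at 98% of that stretch is not the path's end: its energy stands 51.8 kcal/mol above the minimum at the product end of the path. The step as drawn comes with a reaction energy of -46.1 kcal/mol in electronic energy between the minima at the two ends of the path at B3LYP-D3(BJ)/def2-SVP in the gas phase.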